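On the left of the step stand two molecules: the nitrile oxide `C[C:9]#[N+:4][O-:7]`, whose carbon C9 bears a methyl group, and the alkyne `CC[C:2]#[C:5]C(=O)OC`, whose triple bond carries an ethyl group on C2 and a methyl ester group on C5. On the right stands one molecule, `CC[c:2]1[c:9](C)[n:4][o:7][c:5]1C(=O)OC`. The step drawn here, read from left to right, is a 1,3-dipolar cycloaddition of a nitrile oxide to an alkyne. The product is a neutral ring of five atoms, C2, C9, N4, O7 and C5. The nitrile oxide supplies the chain C9, N4 and O7 to this ring, and the alkyne supplies C2 and C5. Two bonds are new on the product side: C9-C2 joins the carbon of the nitrile oxide to the alkyne carbon with the ethyl group, and O7-C5 joins the oxygen of the nitrile oxide to the alkyne carbon with the ester group. No bond between the labelled atoms is gone as drawn. C9-N4 and C2-C5 are triple bonds on the left, and both are double bonds in a Kekulé drawing of the ring. In the nitrile oxide, N4 carries a formal positive charge and O7 a formal negative charge; the product has no formal charges. None of the reacting atoms carries a hydrogen. The ethyl group is attached through its methylene carbon, and the ester group through its carbonyl carbon, with a methoxy group at its far end. A reaction energy is the difference between the separate, relaxed molecules of the two sides; one set of geometries, optimised at B3LYP-D3(BJ)/def2-SVP, serves both levels; the energies are electronic, in the gas phase. At B3LYP/def2-SVP this step's reaction energy is -74.1 kcal/mol; at B3LYP-D3(BJ)/def2-SVP it is -81.6 kcal/mol; the shift is -7.5 kcal/mol. Among the 231 steps counted for this class, the shift has its median at -7.0 kcal/mol; -8.5 kcal/mol to -5.4 kcal/mol holds eight of ten; among those counted, this step lies inside that span. With a further step of this class in hand, the reaction energy at B3LYP-D3(BJ)/def2-SVP is estimated as the one at B3LYP/def2-SVP less 7.0 kcal/mol, with a margin of 1.6 kcal/mol (how far the span above reaches from its median); what the margin covers is the shift's spread among the counted steps, not the error of either level. For this step the rule yields -74.1 kcal/mol less 7.0 kcal/mol, that is -81.1 kcal/mol, where B3LYP-D3(BJ)/def2-SVP gives -81.6 kcal/mol, 0.5 kcal/mol away, inside the margin.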